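Look at the left-hand molecule with me, `C/[CH:9]=[CH:1]/[CH2:2][SiH2:6]c1cc(F)cc(F)c1`: what do you see around the reacting atoms? Si6 carries two hydrogens and an aryl ring with fluorine atoms at both meta positions, and its fourth bond goes to the methylene carbon C2. C2 is joined to C1, and C1 is double-bonded to C9, which bears a methyl group and one hydrogen; you see the double bond drawn trans. The right-hand molecule is `C[C@H:9]([CH:1]=[CH2:2])[SiH2:6]c1cc(F)cc(F)c1`. The step drawn here, read from left to right, is a 1,3-silyl shift of an allylsilane. What is each molecule? On the left you have an allylsilane whose double bond lies between C1 and C9; on the right, an allylsilane with Si6 on C9 and a terminal double bond between C1 and C2. Which bonds are new and which are gone? Si6-C9 forms and Si6-C2 breaks. In the carbon chain, C1-C9 drops to a single bond and C2-C1 rises to a double bond. What sits at C9 on the product side? You count four different partners: Si6, C1, the methyl group and a hydrogen, and the drawing gives this centre one defined configuration. C2 on that side is a methylene end bearing two hydrogens. Electronic energies in the gas phase are used throughout; the two levels differ in how the energy is computed, not in the structures: the geometries are those of B3LYP-D3(BJ)/def2-SVP; by reaction energy is meant the difference between the reactant and the product, each at its lowest located minimum. For this step the calculation gives a reaction energy of 4.3 kcal/mol at B3LYP/def2-SVP and of 4.1 kcal/mol at B3LYP-D3(BJ)/def2-SVP: the reaction energy shifts by -0.2 kcal/mol. For this class (227 counted steps), the same change of level shifts the reaction energy by -2.0 kcal/mol in the median, by -2.8 kcal/mol to -0.7 kcal/mol in eight of ten; this step is among those counted and lies over that span. For a further step in this class, the reaction energy at B3LYP-D3(BJ)/def2-SVP is estimated as the one at B3LYP/def2-SVP less 2.0 kcal/mol, allowing 1.3 kcal/mol, that span's farthest reach from its median; it is the shift's spread that the margin measures: how near either level comes to the true value is another matter. Worked on this step, 4.3 kcal/mol less 2.0 kcal/mol makes 2.3 kcal/mol, against 4.1 kcal/mol at B3LYP-D3(BJ)/def2-SVP, 1.8 kcal/mol away, outside the margin.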